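`Cc1nn(-c2cc(Cl)ccc2Cl)c2c1[C:3](=[O:7])CC(C)(C)C2.[IrH+:5]<-1<-2<-3<-4<-5(<-[cH]6[cH-]5[cH]2[cH]4[cH]63)[N:1](CC[NH2:4]1)S(=O)(=O)c1ccc(cc1)C`

The groups next to the metal are a carbon ring, the hydrogen H5, the sulfonamide nitrogen N1 and the amine nitrogen N4, and N4 carries H4. The step to be assessed is `Cc1nn(-c2cc(Cl)ccc2Cl)c2c1[C:3](=[O:7])CC(C)(C)C2.[IrH+:5]<-1<-2<-3<-4<-5(<-[cH]6[cH-]5[cH]2[cH]4[cH]63)[N:1](CC[NH2:4]1)S(=O)(=O)c1ccc(cc1)C>>Cc1nn(-c2cc(Cl)ccc2Cl)c2c1[C@H:3]([OH:7])CC(C)(C)C2.[Ir+:5]<-1<-2<-3<-45(<-[cH]6[cH-]1[cH]2[cH]4[cH]36)[NH:4]CC[N:1]5S(=O)(c1ccc(cc1)C)=O`. At the start Ir5 bears cyclopentadienyl and a tosylated ethylenediamine. The charges drawn on the metal and on its ring cancel, and the complex is neutral. The partner is a ketone, with C3 double-bonded to O7 in a carbocyclic ring fused to a pyrazole, and that pyrazole carries a methyl group and a dichlorophenyl group. In kind, the step is a transfer of two hydrogens, one from iridium and one from nitrogen, to a carbonyl group. By the drawing, C3-H5 and O7-H4 form, and Ir5-H5 and N4-H4 break. Behind structures and energies stands OrbMol v2, a neural network potential. At the start and at the end the two molecules make up one complex. Just this one step of the cycle was calculated. The aromatic ring on C3 points away from the ring ligand of Ir5, and the opposite arrangement was not computed.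

The forecaster had the drawing, the kind of step, the method and a note on the starting form, and no number. The forecaster reasoned that the step ran as one concerted, outer-sphere transfer, with the ketone never attaching to the metal and perhaps no separate intermediate. N4-H4 was taken as polarised and hydrogen-bonded to O7, which held the carbonyl beneath H5 and activated C3, while the electron-rich ring and the sulfonamide nitrogen gave Ir5-H5 hydridic character. H5 was thought to reach C3 first, with H4 following as a proton sliding towards O7. The ketone looked like a weak acceptor, as the electron-rich pyrazole donated into the carbonyl and that conjugation was lost as C3 pyramidalised, and the ring methyl added some crowding, yet the hydrogen bond already present at the start was thought to keep the barrier modest. The end was pictured as an alcohol beside an unsaturated amido metal centre, mildly uphill, since the metal-hydride bond and the conjugation were both given up. The forecaster judged that an uphill step pointed to a saddle point somewhat late in hydride transfer, with Ir5-H5 stretched moderately.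

Turning to the calculation, what does the saddle point look like? The hydride still bridges metal and carbon at the saddle point, nearer to carbon, while the proton is on the move. C3-H5 is 1.25 Å in the transition structure and 1.10 Å at the end, and at the end O7-H4 is 0.96 Å. Ir5-H5 runs from 1.58 Å at the start to 1.82 Å in the transition structure, and N4-H4 is 1.02 Å at the start and 1.31 Å in the transition structure. The saddle-point length of O7-H4 is left out, as the method fixes it less well. The angle N4-H4-O7 measures 165° at the saddle point. At the start O7-C3 is 1.22 Å, at the saddle point 1.34 Å, at the end 1.43 Å. Ir5-N4 runs from 2.14 Å through 2.08 Å at the saddle to 1.91 Å, and Ir5-N1 stands at 2.07 Å at the saddle point, against 2.10 Å at the start and 2.06 Å at the end. On C3-H5 at the saddle the forecaster offered 1.50 Å, which is 0.25 Å too long. On Ir5-H5 at the saddle the forecaster said 1.72 Å, which is 0.10 Å too short.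

OrbMol v2 approximates ωB97M-V/def2-TZVPD; a small network taught at that level on like steps corrected its electronic energies. The electronic energies hold no zero-point energy, and a hydrogen moves in this step. Energies are gas-phase electronic energy, counted from the first minimum. The calculation yields a 30.5 kcal/mol barrier. The start is one located arrangement of the partners, in one conformer, which need not be the lowest. The guess for the barrier, 11.0 kcal/mol, came out 19.5 kcal/mol too low. The step ends 18.1 kcal/mol above its start, which leaves 12.4 kcal/mol for the reverse step. On the end minus the start the forecaster named 5.0 kcal/mol, which is 13.1 kcal/mol too low.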